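`C[Si](C)(C)C[C@H:1]1[CH2:8][CH2:6][C:7]1=O`

How high is the barrier for this four-membered ring to come apart, and how much does that number depend on the level of theory?

Look at the bonds C1-C8 and C6-C7 in this step: `C[Si](C)(C)C[C@H:1]1[CH2:8][CH2:6][C:7]1=O>>C[Si](C)(C)C[CH:1]=[C:7]=O.[CH2:8]=[CH2:6]`. Those two bonds break. C1-C7 rises to a double bond, and C8-C6 rises to a double bond. Now read the reactant, `C[Si](C)(C)C[C@H:1]1[CH2:8][CH2:6][C:7]1=O`: it is a four-membered ring with the carbonyl group at C7 and the trimethylsilylmethyl group on C1. The piece that holds C1 and C7 leaves as the ketene `C[Si](C)(C)C[CH:1]=[C:7]=O`, with the oxygen still on C7 and the silicon-bearing group still on C1, while C8 and C6 leave as `C=C`.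

The step drawn here, read from left to right, is a [2+2] cycloreversion of a cyclobutanone to a ketene and an alkene.

The drawing tells us which atoms part company, and it leaves three questions open. How far above the reactant is the saddle point? How far apart in energy are the two sides? And how do those answers read at other levels of theory?

The saddle point and the minima on both sides were optimised at B3LYP-D3(BJ)/def2-SVP. Barriers are counted from the reactant at its lowest located minimum; unless something else is named they are given in electronic energy, in the gas phase, at B3LYP-D3(BJ)/def2-SVP. For the climb to the saddle point, the calculation gives a barrier of 49.3 kcal/mol in electronic energy above the reactant at its lowest located minimum at B3LYP-D3(BJ)/def2-SVP in the gas phase. Between the two sides of the step stands a 32.3 kcal/mol reaction energy in electronic energy between the separate, relaxed molecules of the two sides at B3LYP-D3(BJ)/def2-SVP in the gas phase.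

Every other level here is a single point: the atoms stay where that optimisation left them, and only the energy is evaluated anew. When you meet a name with a double slash, the part behind the slashes names the level of the geometry.

Take M06-2X/6-31G(d) next. On those structures the climb comes out as a barrier of 55.0 kcal/mol in electronic energy above the reactant at its lowest located minimum at M06-2X/6-31G(d)//B3LYP-D3(BJ)/def2-SVP in the gas phase. In electronic energy in the gas phase, the change from B3LYP-D3(BJ)/def2-SVP to M06-2X/6-31G(d)//B3LYP-D3(BJ)/def2-SVP raises the barrier, counted from the reactant at its lowest located minimum, by 5.8 kcal/mol. For the two sides of the step, this single point yields a 36.5 kcal/mol reaction energy in electronic energy between the separate, relaxed molecules of the two sides at M06-2X/6-31G(d)//B3LYP-D3(BJ)/def2-SVP in the gas phase.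

One more single point remains on those structures. There the saddle point stands at a barrier of 53.2 kcal/mol in electronic energy above the reactant at its lowest located minimum at ωB97X-D/def2-TZVP//B3LYP-D3(BJ)/def2-SVP in the gas phase. In electronic energy in the gas phase, the change from B3LYP-D3(BJ)/def2-SVP to ωB97X-D/def2-TZVP//B3LYP-D3(BJ)/def2-SVP raises the barrier, counted from the reactant at its lowest located minimum, by 4.0 kcal/mol. The two sides of the step are separated by a 31.5 kcal/mol reaction energy in electronic energy between the separate, relaxed molecules of the two sides at ωB97X-D/def2-TZVP//B3LYP-D3(BJ)/def2-SVP in the gas phase.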